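The question is how the ketene `N#CC[C:8](=[C:2]=O)CC#N` and the alkyne `[CH:4]#[C:3]C` react, in what sequence their bonds change and how high the barrier is. C8 bears two cyanomethyl groups and is doubly bonded to C2, and C2 bears the oxygen of the ketene. C3 bears the methyl group of the alkyne, and C4 next to it bears a hydrogen. With labels, the reaction as drawn is `N#CC[C:8](CC#N)=[C:2]=O.C[C:3]#[CH:4]>>C[C:3]1=[CH:4][C:8](CC#N)(CC#N)[C:2]1=O`. Two new bonds form, C8-C4 and C2-C3, while C8-C2 drops to a single bond and C3-C4 drops from a triple to a double bond. The drawn product holds a four-membered ring with a carbonyl group.

As drawn, from left to right, this step is a [2+2] cycloaddition of a ketene with an alkyne to a cyclobutenone.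

The forecaster reasoned that C2 would be the electrophilic site of the ketene. From the structures one would expect the alkyne to attack C2 first, so C2-C3 should run ahead of C8-C4. The forecaster argued that the two cyanomethyl groups would support negative character at C8 as C2-C3 formed. It expected C8-C4 to close in a separate phase behind the saddle, which would give a path in two stages. The forecaster judged that the transition state should be central. The forecaster thought alkynes poorer partners for ketenes than alkenes, and it reasoned that this alkyne would be only a modest nucleophile. It expected the electron-poor ketene to offset that, and it guessed the barrier from that balance.

What follows is electronic energy at B3LYP-D3(BJ)/def2-SVP in the gas phase wherever nothing else is named, with each barrier counted from the complex of the two partners. By bond order is meant the Wiberg bond order in the IAO basis, by charge the IAO charge. The two distances to watch are C2-C3 and C8-C4. At 2% of the stretch of the path in which the bonds change the electronic energy at B3LYP-D3(BJ)/def2-SVP in the gas phase is 14.0 kcal/mol above the complex of the two partners, with C8-C4 at 2.81 Å (bond order 0.01), C2-C3 at 2.32 Å (0.11).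

Where does the transition state lie? The transition state lies at 31% of the stretch of the path in which the bonds change. As for how far the bonds have come there, the blind forecast that the transition state would be central holds: judged by how far the bond changes have come at the transition state, 44% on average (under 40% early, over 60% late), the transition state is central; the per cent of the stretch says where it lies on the way, which is another measure.

Do C2-C3 and C8-C4 change together or one after the other? The blind forecast that C2-C3 would change before C8-C4 along the path holds: along the path C2-C3 changes before C8-C4. C2-C3 reaches half of its change at 25% of the stretch of the path in which the bonds change, and C8-C4 reaches half of its change at 52% of that stretch. On the form of the path, the blind forecast that the path would run in two stages does not hold: the path runs in one stage.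

How high is the barrier? The climb comes out as a barrier of 29.9 kcal/mol in electronic energy above the complex of the two partners at ωB97M-V/def2-TZVP//B3LYP-D3(BJ)/def2-SVP in the gas phase, beside a barrier of 25.3 kcal/mol in electronic energy above the complex of the two partners at B3LYP-D3(BJ)/def2-SVP in the gas phase. The blind forecast of 27.0 kcal/mol for the barrier in electronic energy above the complex of the two partners at B3LYP-D3(BJ)/def2-SVP in the gas phase was 1.7 kcal/mol too high, which counts as a hit.

C8-C4 is the bond to look at next. At 75% of the stretch of the path in which the bonds change the electronic energy at B3LYP-D3(BJ)/def2-SVP in the gas phase is 11.0 kcal/mol above the complex of the two partners, with C8-C4 at 1.95 Å (bond order 0.75), C2-C3 at 1.50 Å (0.93). The point at 75% of that stretch is not the path's end: its energy stands 51.8 kcal/mol above the minimum at the product end of the path. The calculation gives a -40.8 kcal/mol reaction energy in electronic energy between the minima at the two ends of the path at B3LYP-D3(BJ)/def2-SVP in the gas phase.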